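How far apart do two kinds of calculation on one set of geometries put the barrier of this step, and what do I allow for on a next step of its kind?

Let us read the drawing first, starting with the groups at the reacting atoms: `O=[CH2:6].N[N:4]=[C:7]=O>>N[N:4]([CH:7]=O)[CH:6]=O`. Formaldehyde, `[CH2:6]=O`, has C6 as its carbon, and C6 bears a doubly bonded oxygen and two hydrogens, one of them H6. The partner, `N[N:4]=[C:7]=O`, is an isocyanate with an amino group on N4: N4 is double-bonded to C7, and C7 carries a doubly bonded oxygen as its only other neighbour. The bonds that change in this step: a carbon-hydrogen bond forms, a carbon-nitrogen bond forms, a carbon-hydrogen bond breaks and a carbon-nitrogen double bond becomes a single bond; the members of its class, steps that start from two molecules, drawn from a public data set and recomputed here, share this pattern. In the steps of one class the same bonds change and the same ones share an atom; the members have at most 9 non-hydrogen atoms.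

Now to the step itself. C6-H6 breaks and C7-H6 forms: the hydrogen H6 passes from C6 to C7. N4-C6 forms, and N4-C7 drops to a single bond. At the saddle point the reacting atoms N4, C6, H6 and C7 make a ring of four atoms. In the product N4 bears the amino group and two formyl groups, one built on C6 and one on C7.

Counted from the separated molecules: electronic energies, gas phase, geometries from B3LYP-D3(BJ)/def2-SVP throughout. The barrier of this step: 32.3 kcal/mol at B3LYP-D3(BJ)/def2-SVP; 37.8 kcal/mol at ωB97M-V/def2-TZVP; the move, +5.5 kcal/mol. In its class, 32 steps computed alike, the same change comes to +4.4 kcal/mol in the median and to between +3.1 kcal/mol and +6.6 kcal/mol in eight of ten: this step lies inside that span. What carries over to a next step computed alike is the barrier at B3LYP-D3(BJ)/def2-SVP plus the class's median, with an allowance of 2.2 kcal/mol, as an estimate of the barrier at ωB97M-V/def2-TZVP: the sum lay that near in eight of ten or more of the steps counted. With nothing added this step's barriers at B3LYP-D3(BJ)/def2-SVP and at ωB97M-V/def2-TZVP lie 5.5 kcal/mol apart; the sum with the median, 36.7 kcal/mol, is 1.1 kcal/mol off, within the allowance. This step belongs to the 32 steps counted.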